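`c1(C#N)ccc(C(Nc2/c(=N/[C@H](C)C(C)(C)C)c([c:9]2[O-:5])=O)=O)cc1.[CH3:7][Br:2]`

The bonds at stake are O5-C7 and C7-Br2, in the step drawn as `c1(C#N)ccc(C(Nc2/c(=N/[C@H](C)C(C)(C)C)c([c:9]2[O-:5])=O)=O)cc1.[CH3:7][Br:2]>>[CH3:7][O:5][c:9]1c(/c(c1=O)=N/[C@H](C)C(C)(C)C)NC(=O)c1ccc(C#N)cc1.[Br-:2]`. O5-C7 forms and C7-Br2 breaks. In kind, the step is an SN2 attack on an alkyl halide by an oxygen of a squaramide anion. The substrate is built on a four-membered ring of carbon atoms. One ring carbon carries a ketone oxygen, and another carries an imine nitrogen with a branched alkyl group on it. A third ring carbon carries an amide nitrogen, whose acyl group holds a benzene ring with a cyano group. The reacting oxygen O5 bears the formal negative charge and sits on C9, the fourth ring atom. The neighbours of C9 in the ring are the carbon with the amide nitrogen and the carbon with the ketone oxygen. On the other side, C7 carries three hydrogens and Br2.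

What distances separate these atoms at the saddle point, and how are O5, C7 and Br2 arranged there? The two sides of the drawing supply the comparison: the bromomethane has C7-Br2 of length 1.96 Å at the start of the path, and the product has an O5-C7 distance of 1.44 Å at the product end. The computed saddle point has O5-C7 at 1.88 Å and C7-Br2 at 2.55 Å in the transition state, along with an angle O5-C7-Br2 of 175° at the saddle.

How much bonding do these distances carry? For this question, the charges and the Wiberg bond orders come from GFN2-xTB. The calculation assigns O5-C7 with a bond order of 0.46 at the saddle point and C7-Br2 with a bond order of 0.41. The next bond to ask about is C9-O5, which joins the reacting oxygen to the ring, and the same structure has C9-O5 with a bond order of 1.38.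

Which partner supplies the electrons? The substrate has given up charge at the transition state, and the bromomethane has taken up charge at the transition state.

What is the barrier, and where does the step finish in energy? For the answer, barriers start from the separate molecules, as gas-phase free energy (298 K and 1 atm, low modes after Grimme), save where noted. The source of the geometries and energies is a neural network potential named OrbMol v2. The computed step has a barrier of 23.6 kcal/mol. Its balance between the two sides is a reaction energy of 16.5 kcal/mol, between the separate, relaxed molecules of both sides. The barrier belongs to a single starting conformer. The potential imitates ωB97M-V/def2-TZVPD. In a polar solvent, which stabilises the halide ion, such an alkylation as a rule runs downhill; the uphill reaction energy holds for the gas phase.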